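`[CH:3]#[N+:2][CH2-:4].C[C:8](C)=[CH:6]C#N`

Take C3-C6 and C4-C8, the two bonds you have to make in `[CH:3]#[N+:2][CH2-:4].C[C:8](C)=[CH:6]C#N>>C[C:8]1(C)[CH2:4][N:2]=[CH:3][C@@H:6]1C#N`. As drawn, from left to right, this step is a 1,3-dipolar cycloaddition of a nitrile ylide to an alkene. Now look at the partners. The ylide is a chain of three atoms: C3 carries one hydrogen, N2 the formal positive charge, and C4, a methylene end, the formal negative charge. The alkene has two methyl groups on C8, and you find one hydrogen and the cyano group on C6. What has to be broken? Nothing outright: C6-C8 drops to a single bond, and the triple bond between C3 and N2 becomes a double bond. Which end meets which carbon? C3 bonds to the carbon with the cyano group, C4 to the carbon with the two methyl groups, and the product is a neutral five-membered ring of C3, C6, C8, C4 and N2. A solvent model enters by single points alone, on the geometries optimised in the gas phase; all barriers rest on electronic energies from B3LYP-D3(BJ)/def2-SVP; as its zero a barrier has the separated molecules. From the gas phase to a conductor-like polarizable continuum model of toluene this step's barrier goes from 6.0 kcal/mol to 6.7 kcal/mol; that makes a shift of +0.7 kcal/mol. Taking the 166 counted steps of the class together, the shifts centre on a median of +1.0 kcal/mol, with eight of ten inside +0.5 kcal/mol to +1.5 kcal/mol; this step, itself counted, lies within that span. Should a further step of the class come up, its barrier in the gas phase plus 1.0 kcal/mol stands for the one in the conductor-like model of toluene; the margin on that is 0.5 kcal/mol, the span's greatest distance from the median; the margin is as wide as the shift scatters in the class and says nothing of a model's accuracy. Worked through for this step, 6.0 kcal/mol plus 1.0 kcal/mol equals 7.0 kcal/mol; in the conductor-like model of toluene the calculation finds 6.7 kcal/mol; the gap, 0.3 kcal/mol, lies inside the margin; without the 1.0 kcal/mol of the rule the gap is 0.7 kcal/mol.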